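What changes when this diazo ketone loses its nitrogen, and how high is the barrier of that step?

Let us begin with the groups on the reacting atoms, in the reaction as drawn: `O=[C:7]([CH:2]=[N+:5]=[N-:4])[CH2:3]C1CC1>>[N:4]#[N:5].O=[C:7]=[CH:2][CH2:3]C1CC1`. As drawn, from left to right, this step is a Wolff rearrangement.

Take the left side atom by atom. C7 is the carbonyl carbon: it carries the oxygen by a double bond and has two carbon neighbours, C2 and C3. C2 is the diazo carbon. It bears one hydrogen and is joined by a double bond to N5, and N5 is joined by a double bond to the terminal N4. As drawn, N5 carries the positive formal charge and N4 the negative one, so the diazo group as a whole is neutral. C3 is a methylene carbon, and its other neighbour is a cyclopropyl group.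

That cyclopropyl group is a ring of three carbons. None of its bonds stands among those that change, and it stays attached to the methylene carbon on the right side too.

Now the changes: two bonds break, one new bond forms, and two others gain order. C2-N5 breaks, and N5 and N4 depart as a free dinitrogen molecule, with N5-N4 now a triple bond. C3-C7 breaks and C3-C2 forms, so the methylene carbon, with its cyclopropyl group, passes from the carbonyl carbon to the neighbouring carbon. C7-C2 rises to a double bond. The organic product, `O=[C:7]=[CH:2][CH2:3]C1CC1`, is a ketene: C7 now bears two double bonds, one to the oxygen and one to C2.

Geometries from B3LYP-D3(BJ)/def2-SVP; on them electronic energies in the gas phase, barriers from the reactant at its lowest located minimum. At B3LYP-D3(BJ)/def2-SVP this step's barrier is 43.2 kcal/mol, at B3LYP-D3(BJ)/def2-TZVP 37.3 kcal/mol: a move by -5.9 kcal/mol. That move has a median of -5.7 kcal/mol in its class (101 steps computed alike) and runs from -6.2 kcal/mol to -4.9 kcal/mol in eight of ten: this step lies inside that span. In eight of ten or more of these steps the class's median, added to the barrier at B3LYP-D3(BJ)/def2-SVP, gave the barrier at B3LYP-D3(BJ)/def2-TZVP to within 0.8 kcal/mol: on a next step of the class computed alike allow for that much. For this step the sum is 37.5 kcal/mol and the barrier at B3LYP-D3(BJ)/def2-TZVP 37.3 kcal/mol: 0.2 kcal/mol apart, within the allowance; with nothing added the two barriers lie 5.9 kcal/mol apart; this step is itself among the 101 steps counted.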